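`Br/[CH:8]=[CH:6]/[CH:2]=[CH2:7].COC(=O)[CH:9]=[CH2:1]`

Both reactions use the same ester, `[CH2:1]=[CH:9]C(=O)OC`, and the same four-carbon chain, C7, C2, C6 and C8. In both, two bonds form, C7-C1 and C8-C9, and a six-membered ring closes. C2-C6 rises to a double bond, while C7-C2, C6-C8 and C1-C9 each drop to a single bond. Only one thing is swapped, and that is the group on C8. The bromo member is the diene `[CH2:7]=[CH:2]/[CH:6]=[CH:8]/Br` and the nitro member is the diene `[CH2:7]=[CH:2]/[CH:6]=[CH:8]/[N+](=O)[O-]`. The group therefore sits directly on a reacting atom, one that gains a new bond, while C7 is the other end of the chain.

What does that swap do to the barrier, and what changes at the transition state? Barriers are counted from the separated molecules; unless something else is named they are given in electronic energy, in the gas phase, at ωB97M-V/def2-TZVP//B3LYP-D3(BJ)/def2-SVP. On that footing, going from the nitro member to the bromo member raises the barrier in electronic energy above the separated molecules at ωB97M-V/def2-TZVP//B3LYP-D3(BJ)/def2-SVP in the gas phase by 2.1 kcal/mol, from 14.6 kcal/mol to 16.7 kcal/mol.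

Now the two transition states. At that of the bromo member, the reacting atoms form a ring of six atoms, endo, with the ester carbonyl s-cis to the C1-C9 double bond. At that of the nitro member, they form a ring of six atoms, endo, with the ester carbonyl s-cis to the C1-C9 double bond. Bond orders are Wiberg bond orders in the IAO basis and charges are IAO charges, at B3LYP-D3(BJ)/def2-SVP. Where does each stand on the path? The transition state is early in both members.

The swapped group hangs on C8, and the bond to ask about is C8-C9. What charge sits on its carbon atoms? At the atom carrying the group, the charge on C8 at the transition state of the nitro member, -0.10 e, is more positive than that at the transition state of the bromo member, -0.19 e. At its partner atom, the charge on C9 at the transition state of the bromo member, -0.20 e, is more negative than that at the transition state of the nitro member, -0.17 e.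

Then the other end of the ring, C7-C1, and the overall progress. Across these, the two members are about the same in the mean share of their change in bond order that the two forming bonds have made, the charge on C7, the charge on C1 and the synchronicity, all at the transition state. Which of the two new bonds has come further in the bromo member? C7-C1 is further along than C8-C9 at the transition state of the bromo member.

Where does the step end, once the ring is closed? The reaction energy in electronic energy between the separate, relaxed molecules of the two sides at ωB97M-V/def2-TZVP//B3LYP-D3(BJ)/def2-SVP in the gas phase for the nitro member, -48.1 kcal/mol, and that for the bromo member, -49.0 kcal/mol, are about the same.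

Back to the barriers, with the method used for the geometries: the barrier in electronic energy above the separated molecules at B3LYP-D3(BJ)/def2-SVP in the gas phase for the bromo member, 9.2 kcal/mol, is higher than that for the nitro member, 6.7 kcal/mol.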